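Which bonds change when this azide moves along its carbon chain?

Let us start at the reactant end of the path, with the reaction as drawn: `Clc1ccc(/[CH:8]=[CH:6]\[CH2:9][N:1]=[N+:5]=[N-:7])cc1>>Clc1ccc([C@H:8]([N:7]=[N+:5]=[N-:1])[CH:6]=[CH2:9])cc1`. As drawn, from left to right, this step is a [3,3]-sigmatropic shift of an allylic azide (Winstein rearrangement).

Read the left side atom by atom. A benzene ring with a chlorine on it carries C8, C8 is double-bonded to C6, C6 is joined to the methylene carbon C9, and C9 holds N1 of the azide chain N1, N5, N7. N7 is the open end of that chain and carries the formal negative charge, while N5 carries the formal positive charge.

Now read the right side. C8 still holds the ring and now also holds N7, C6 and C9 are double-bonded, and N1 has become the open end of the azide chain, with the formal negative charge.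

So your answer, as far as the drawing goes, is this. One new bond, N7-C8, forms, and one bond, N1-C9, breaks. In the same step C9-C6 rises to a double bond and C6-C8 drops to a single bond. The azide chain is drawn with two double bonds on both sides, and it ends up attached through its other terminal nitrogen. Two things are open at this stage, and each gets its question on the way.

Here the level is B3LYP-D3(BJ)/def2-SVP in the gas phase, energies are told in electronic energy and a barrier is measured from the minimum at the reactant end of the path, save where something else is named. Also, by bond order is meant the Wiberg bond order in the IAO basis.

With that agreed, watch N7-C8 and N1-C9: once 4% of the stretch of the path in which the bonds change lies behind, the electronic energy at B3LYP-D3(BJ)/def2-SVP in the gas phase has come to 10.0 kcal/mol above the minimum at the reactant end of the path; N7-C8 measures 2.68 Å (bond order 0.03), N1-C9 measures 1.54 Å (0.87).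

Where does the transition state lie? The transition state comes at 51% of the stretch of the path in which the bonds change. Early or late is judged here by the bond orders: on average the two forming and breaking bonds have come 51% of their way at the transition state (early under 40%, late over 60%), which makes it central; the place on the way, in per cent of the stretch, is a second measure.

The height of that saddle point comes next. The climb to it is a 25.5 kcal/mol barrier above the minimum at the reactant end of the path, in electronic energy at B3LYP-D3(BJ)/def2-SVP in the gas phase. Beside it stands a 28.3 kcal/mol barrier above the minimum at the reactant end of the path, in electronic energy at ωB97M-V/def2-TZVP//B3LYP-D3(BJ)/def2-SVP in the gas phase.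

Do N7-C8 and N1-C9 change together or one after the other? Along the path N1-C9 changes before N7-C8. Put in numbers, N1-C9 reaches half of its change at 38% of the stretch of the path in which the bonds change, and N7-C8 reaches half of its change at 63% of that stretch. At the transition state, N7-C8 is less advanced than N1-C9. As for the shape of the path, the path runs in one stage.

Now return to N7 and C8, and to N1 and C9: once 100% of the stretch of the path in which the bonds change lies behind, the electronic energy at B3LYP-D3(BJ)/def2-SVP in the gas phase has come to 11.0 kcal/mol above the minimum at the reactant end of the path; N7-C8 measures 1.55 Å (bond order 0.86), N1-C9 measures 2.74 Å (0.03).

At 100% of that stretch the path is not yet at its end: the energy there lies 7.9 kcal/mol above the minimum at the product end of the path. The calculation finds a reaction energy of 3.1 kcal/mol between the minima at the two ends of the path, in electronic energy at B3LYP-D3(BJ)/def2-SVP in the gas phase.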